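Notes to self on this rearrangement, `C[C:8](=[CH2:3])[O:2][CH2:5]/[CH:9]=[CH:4]/c1ccoc1>>C[C:8]([CH2:3][C@H:4](c1ccoc1)[CH:9]=[CH2:5])=[O:2]`. Start with what sits where. The reactant `[CH2:3]=[C:8](C)[O:2][CH2:5]/[CH:9]=[CH:4]/c1ccoc1` is an ether: O2 links C8 on one side and the methylene C5 on the other. C8 carries a methyl group and a double bond to the terminal methylene C3. C5 is joined to C9, and C9 is doubly bonded to C4. C4 bears a furan ring, attached through one of the ring carbons that is not next to the ring oxygen. In the product `[CH2:5]=[CH:9][C@H:4]([CH2:3][C:8](C)=[O:2])c1ccoc1` the furyl carbon C4 has become a stereocentre.

Bookkeeping of the bonds. C3-C4 forms. O2-C5 breaks. C8-O2 rises to a double bond, giving the ketone. C5-C9 rises to a double bond, giving the terminal vinyl group. C3-C8 drops to a single bond, and C9-C4 drops to a single bond. The reacting atoms C3, C8, O2, C5, C9 and C4 form a ring of six atoms at the transition state, and its shape is a boat.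

What would one guess from the structures alone? The forecaster reasoned that the furyl group on C4 could stabilise partial radical or cationic character there. It reasoned that O2-C5 would therefore stretch while C3-C4 was still only partly made, and that the closing of C3-C4 would come afterwards. No intermediate was expected on the way, so the forecaster pictured a single transition state and a path in one stage. The forecaster argued that the gain of the carbonyl should outweigh the loss of conjugation between the furan and the alkene, so that the step would release energy. From that it inferred that the transition state should lie before the structural midpoint. For the height, the forecaster thought that the boat arrangement should cost extra, and that the loosening by the furyl group would temper this.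

Now the path itself. Two conventions before anything else: by bond order is meant the Wiberg bond order in the IAO basis, by charge the IAO charge, and what follows is electronic energy at B3LYP-D3(BJ)/def2-SVP in the gas phase wherever nothing else is named, with each barrier counted from the minimum at the reactant end of the path.

At the reactant end, look at the gap between the two carbon termini and at the ether bond: 2% into the stretch of the path in which the bonds change, the electronic energy at B3LYP-D3(BJ)/def2-SVP in the gas phase stands at 14.6 kcal/mol above the minimum at the reactant end of the path; C3-C4 is 2.76 Å long (bond order 0.03), O2-C5 is 1.49 Å long (0.87).

Next question: how high is the top? The path's own summit is a barrier of 28.0 kcal/mol in electronic energy above the minimum at the reactant end of the path at B3LYP-D3(BJ)/def2-SVP in the gas phase. A single point on the same geometry yields a barrier of 34.3 kcal/mol in electronic energy above the minimum at the reactant end of the path at ωB97M-V/def2-TZVP//B3LYP-D3(BJ)/def2-SVP in the gas phase. On the height, the blind forecast of 31.0 kcal/mol for the barrier in electronic energy above the minimum at the reactant end of the path at B3LYP-D3(BJ)/def2-SVP in the gas phase came out 3.0 kcal/mol too high.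

Where on the path does that summit lie? The blind forecast that the transition state would be early does not hold: judged by how far the bond changes have come, the transition state is central.

Which of the two sigma bonds moves when? Concerning the sequence, the forecast that O2-C5 would change before C3-C4 along the path holds: along the path C3-C4 lags behind O2-C5.

As to the number of stages: the forecast that the path would run in one stage holds: the path runs in one stage.

Finally, the product end, where the same two distances are worth checking again: 98% into the stretch of the path in which the bonds change, the electronic energy at B3LYP-D3(BJ)/def2-SVP in the gas phase stands at 1.6 kcal/mol above the minimum at the reactant end of the path; C3-C4 is 1.70 Å long (bond order 0.88), O2-C5 is 2.53 Å long (0.02).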